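Bonds to make, reading `CC(C)[C:4]#[N+:1][O-:6].CO[C:5]#[CH:9]>>CO[c:5]1[c:4](C(C)C)[n:1][o:6][cH:9]1`: C4-C5 and O6-C9. Nothing is drawn as breaking outright. C4, N1 and O6 come from `CC(C)C#[N+][O-]`, and C5 and C9 are the triple-bond carbons of `C#COC`. The product `COc1conc1C(C)C` carries a five-membered ring.

Now the one change. The drawing above is the methoxy member. The methyl member swaps that group for a methyl group, with `[CH:9]#[C:5]C` as the partner and `C[c:5]1[cH:9][o:6][n:1][c:4]1C(C)C` as the product. The varied group sits right on C5, an atom that gains a bond. C9 carries a hydrogen and gains O6-C9.

Open questions for myself: what does the swap do to the barrier? Do the two new bonds come along differently in the two members? What happens to the charges on C5 and C9?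

Note for later: unless something else is named, an energy here is an electronic energy at ωB97M-V/def2-TZVP on geometries from B3LYP-D3(BJ)/def2-SVP in the gas phase and a barrier is counted from the separated molecules. In the calculation, going from the methyl member to the methoxy member lowers the barrier in electronic energy above the separated molecules at ωB97M-V/def2-TZVP//B3LYP-D3(BJ)/def2-SVP in the gas phase by 2.5 kcal/mol, from 17.1 kcal/mol to 14.6 kcal/mol.

Now the saddle points. Charges are IAO charges and bond orders are Wiberg bond orders in the IAO basis, at B3LYP-D3(BJ)/def2-SVP. Looking at both, the transition state is early in both members. Take C4-C5, the bond ending on the carbon with the group, then O6-C9: how far has each come? Set side by side, the two members are about the same in the share of its change in bond order that C4-C5 has made, the share of its change in bond order that O6-C9 has made, the charge on C4 and the charge on O6, all at the transition state. Within the methyl member, C4-C5 and O6-C9 are about equally far along at the transition state of the methyl member.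

Where does the step end? Comparing the two products with their reactants, the reaction energy in electronic energy between the separate, relaxed molecules of the two sides at ωB97M-V/def2-TZVP//B3LYP-D3(BJ)/def2-SVP in the gas phase for the methyl member, -81.2 kcal/mol, is higher than that for the methoxy member, -87.4 kcal/mol. The barriers also come as a second pair: the barrier in electronic energy above the separated molecules at B3LYP-D3(BJ)/def2-SVP in the gas phase for the methyl member, 12.7 kcal/mol, is higher than that for the methoxy member, 9.8 kcal/mol.

Back at the saddle points, start from the carbon carrying the group: the charge on C5 at the transition state of the methyl member, -0.06 e, is more negative than that at the transition state of the methoxy member, 0.11 e. Across the old triple bond is C9, the carbon taking on O6: the charge on C9 at the transition state of the methoxy member, -0.29 e, is more negative than that at the transition state of the methyl member, -0.19 e.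

Does the charge on C9 go along with the barrier in this pair?

In this pair the lower barrier in electronic energy above the separated molecules at ωB97M-V/def2-TZVP//B3LYP-D3(BJ)/def2-SVP in the gas phase goes with the more negative charge on C9 at the transition state.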